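How close did a forecast made from the structures alone come to the calculation on this step?

Let us begin with what the forecaster had in front of it: the drawn reaction, `[BH3-:5][NH3+:3].COC[C:2](C(F)F)=[O:1]>>[BH2:5][NH2:3].COC[C@@H:2](C(F)F)[OH:1]`, the list of bonds that change, and the level and medium that were asked for. What it lacked was every result of the calculation: each energy, each length, each bond order. The step drawn here, read from left to right, is a transfer of two hydrogens from an amine borane to a carbonyl group. Partner A is `[BH3-:5][NH3+:3]`, which bears N3, B5, H3 and H5, and partner B is `COC[C:2](=[O:1])C(F)F`, which bears O1 and C2.

Read the drawing slowly with me. In partner A, boron and nitrogen are joined to each other; N3 carries H3 and B5 carries H5. In partner B, O1 is double-bonded to C2, and C2 also bears the difluoromethyl group and the methoxymethyl group. Two bonds form, H3-O1 and H5-C2, and two break, H3-N3 and B5-H5. C2-O1 drops to a single bond. On the product side stand `BN` and `COC[C@H](O)C(F)F`.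

Now follow the forecaster's thinking. The forecaster pictured H5 moving as a hydride onto C2 and H3 moving as a proton onto O1 in a single cyclic event. It reasoned that this joint transfer would avoid charged intermediates. The forecaster argued that the difluoromethyl group would make C2 a better hydride acceptor. It thought that the methoxymethyl group would slightly raise the cost of bringing the donor in. The forecaster concluded that the barrier would lie somewhat below that of a plain ketone.

For the geometry, the forecaster reasoned that the hydride would leave boron well before the proton left nitrogen. It assumed that the nitrogen-hydrogen bond would resist breaking, and that the oxygen would become basic only as C2 took up electron density. The forecaster expected H3-N3 to be only slightly stretched at the transition state, and H3-O1 to be still a long contact. The forecaster judged that the transition state would be central on average over both transfers.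

Now for the calculation, taking the height of the climb to begin with. Turning to that height, barriers are counted from the separated molecules; unless something else is named they are given in electronic energy, in the gas phase, at ωB97M-V/def2-TZVP//B3LYP-D3(BJ)/def2-SVP. The calculation gives a barrier of 7.3 kcal/mol in electronic energy above the complex of the two partners at ωB97M-V/def2-TZVP//B3LYP-D3(BJ)/def2-SVP in the gas phase. The second figure for the climb is a barrier of -0.4 kcal/mol in electronic energy above the separated molecules at ωB97M-V/def2-TZVP//B3LYP-D3(BJ)/def2-SVP in the gas phase. The blind forecast of 22.0 kcal/mol for the barrier in electronic energy above the separated molecules at ωB97M-V/def2-TZVP//B3LYP-D3(BJ)/def2-SVP in the gas phase came out 22.4 kcal/mol too high. The minus sign means that the saddle point lies below the separated molecules, which first bind to a complex 7.7 kcal/mol below them.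

Over the step from end to end, the computed result is a reaction energy of -30.0 kcal/mol in electronic energy between the separate, relaxed molecules of the two sides at ωB97M-V/def2-TZVP//B3LYP-D3(BJ)/def2-SVP in the gas phase. Shaping the two partners for the saddle point has its price, and the electronic distortion energy of partner A at B3LYP-D3(BJ)/def2-SVP in the gas phase, 14.9 kcal/mol, and that of partner B, 14.2 kcal/mol, are about the same. Against that price stands an electronic interaction energy of -36.6 kcal/mol between the two distorted partners at the transition state at B3LYP-D3(BJ)/def2-SVP in the gas phase.

Next comes the geometry of the saddle point, which carries a single imaginary frequency of 534i cm-1. Take H3 on its nitrogen to start with. The path opens with an H3-N3 distance of 1.03 Å at the reactant end of the path and reaches an H3-N3 distance of 1.11 Å at the transition state. The forecast of 1.12 Å for H3-N3 came out 0.01 Å too long, which counts as a hit. Follow the same hydrogen across to the oxygen. Its contact with the oxygen stands at an H3-O1 distance of 1.45 Å. The forecast of 1.55 Å for H3-O1 came out 0.10 Å too long, which counts as a hit. The other hydrogen deserves a look as well. For H5, the optimised structure has a B5-H5 distance of 1.36 Å and an H5-C2 distance of 1.41 Å.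

Lengths tell only part of the story, so let us look at the electrons too. For these, by bond order is meant the Wiberg bond order in the IAO basis, by charge the IAO charge, at B3LYP-D3(BJ)/def2-SVP. Charge moves between the molecules on the way up: partner A has given up 0.29 e of charge at the transition state, and partner B has taken up 0.29 e of charge at the transition state. On boron, the path starts with B5 with a charge of -0.34 e at the reactant end of the path and arrives at B5 with a charge of -0.17 e at the transition state.

Now compare the bonds with one another. The bond order of H3-O1 at the transition state, 0.23, is smaller than that of H5-C2, 0.39, and the bond order of H3-N3 at the transition state, 0.66, is larger than that of B5-H5, 0.53. The two bonds between heavy atoms stand at a C2-O1 bond order of 1.40 at the transition state and a B5-N3 bond order of 0.89.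

That leaves the question of how far each change has come. For the hydrogen moving between nitrogen and oxygen, H3-O1 has covered 24% of the way to its product bond order, and H3-N3 has covered 24% of the way to its product bond order. For the hydrogen moving between boron and carbon, H5-C2 has covered 41% of the way to its product bond order, and B5-H5 has covered 44% of the way to its product bond order. The path runs in one stage. The four forming and breaking bonds have made 33% of their change in bond order on average at the transition state. The blind forecast that the transition state would be central does not hold: the transition state is early.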